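Look first at what hangs on the reacting atoms: `C[N:7]=[N+:5]=[N-:2].CC[N:6]=[C:3]=[S:8]>>CC/[N:6]=[c:3]1/[n:2][n:5][n:7](C)[s:8]1`. In the azide a methyl group sits on N7, N5 is the middle nitrogen, and N2 is the bare end. In the isothiocyanate an ethyl group sits on N6, and C3 lies between N6 and S8 with nothing else on it. The new bonds are N7-S8 and N2-C3, and both S8-C3 and N5-N7 drop to single bonds. The product has a five-membered ring of one carbon, one sulfur and three nitrogens. The ethyl group stays outside that ring.

The step drawn here, read from left to right, is a 1,3-dipolar cycloaddition of an organic azide to an isothiocyanate. This way round at the carbon-sulfur double bond is computed here as a rival to the others; whether partners of these two kinds take it in an experiment is not said here.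

The forecaster mistook N2 for the nucleophilic end of the azide, which is in fact the substituted nitrogen N7, and reasoned that C3 would be electrophilic between its two heteroatoms. The forecaster expected the ethyl group on N6 to make C3 slightly less electrophilic. It expected a barrier typical of an unactivated azide addition to a polarised double bond. The forecaster reasoned that two new sigma bonds in place of two pi bonds would release a lot of energy. It expected the three nitrogens in a row and the weak nitrogen-sulfur bond to make a fragile ring, and it expected the azide to lose its favourable delocalization. The forecaster concluded that the step would release energy, though less than the new bonds alone would give.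

What follows is electronic energy at ωB97M-V/def2-TZVP on geometries from B3LYP-D3(BJ)/def2-SVP in the gas phase wherever nothing else is named, with each barrier counted from the separated molecules. The calculation gives a barrier in electronic energy above the separated molecules at ωB97M-V/def2-TZVP//B3LYP-D3(BJ)/def2-SVP in the gas phase that comes to 35.5 kcal/mol. On the height of this climb, the blind forecast of 25.0 kcal/mol for the barrier in electronic energy above the separated molecules at ωB97M-V/def2-TZVP//B3LYP-D3(BJ)/def2-SVP in the gas phase lies 10.5 kcal/mol under the calculated value.

Next in line stands a barrier in electronic energy with zero-point energy above the separated molecules at ωB97M-V/def2-TZVP//B3LYP-D3(BJ)/def2-SVP in the gas phase that comes to 36.0 kcal/mol. Enthalpy brings a barrier in enthalpy above the separated molecules at ωB97M-V/def2-TZVP//B3LYP-D3(BJ)/def2-SVP in the gas phase that comes to 35.3 kcal/mol. Free energy then shows a barrier in free energy (harmonic, 1 atm) above the separated molecules at ωB97M-V/def2-TZVP//B3LYP-D3(BJ)/def2-SVP in the gas phase that comes to 49.0 kcal/mol. Treating low modes after Grimme means that each vibration's entropy lies between that of a harmonic oscillator and that of a free rotor, the softer the vibration the closer to the rotor, while zero-point energy and enthalpy stay harmonic. That treatment gives a barrier in free energy (low modes after Grimme, 1 atm) above the separated molecules at ωB97M-V/def2-TZVP//B3LYP-D3(BJ)/def2-SVP in the gas phase that comes to 49.1 kcal/mol. A change of standard state gives a barrier in free energy (harmonic, 1 M) above the separated molecules at ωB97M-V/def2-TZVP//B3LYP-D3(BJ)/def2-SVP in the gas phase that comes to 47.1 kcal/mol, and with the Grimme treatment a barrier in free energy (low modes after Grimme, 1 M) above the separated molecules at ωB97M-V/def2-TZVP//B3LYP-D3(BJ)/def2-SVP in the gas phase that comes to 47.2 kcal/mol.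

Now for other methods on the same geometries. With the saddle point and the minima on both sides kept as optimised at B3LYP-D3(BJ)/def2-SVP, the barrier in electronic energy above the separated molecules in the gas phase comes to 30.9 kcal/mol at B3LYP-D3(BJ)/def2-SVP, 35.9 kcal/mol at B3LYP/6-31G(d), 30.7 kcal/mol at PBE0-D3(BJ)/def2-SVP, 37.0 kcal/mol at ωB97X-D/6-311+G(d,p) and 35.5 kcal/mol at ωB97M-V/def2-TZVP. Taken one at a time, set against B3LYP-D3(BJ)/def2-SVP, B3LYP/6-31G(d)//B3LYP-D3(BJ)/def2-SVP raises the barrier, counted from the separated molecules, by 5.0 kcal/mol, both in electronic energy in the gas phase. For the next method, set against B3LYP-D3(BJ)/def2-SVP, PBE0-D3(BJ)/def2-SVP//B3LYP-D3(BJ)/def2-SVP moves the barrier, counted from the separated molecules, by 0.2 kcal/mol, which counts as about the same, both in electronic energy in the gas phase. Lastly, set against B3LYP-D3(BJ)/def2-SVP, ωB97X-D/6-311+G(d,p)//B3LYP-D3(BJ)/def2-SVP raises the barrier, counted from the separated molecules, by 6.1 kcal/mol, both in electronic energy in the gas phase.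

The path closes with a reaction energy in electronic energy between the minima at the two ends of the path at ωB97M-V/def2-TZVP//B3LYP-D3(BJ)/def2-SVP in the gas phase that comes to -2.7 kcal/mol. Beside it stands a reaction energy in electronic energy between the minima at the two ends of the path at B3LYP-D3(BJ)/def2-SVP in the gas phase that comes to 2.1 kcal/mol. The step also carries a reaction energy in electronic energy between the separate, relaxed molecules of the two sides at ωB97M-V/def2-TZVP//B3LYP-D3(BJ)/def2-SVP in the gas phase that comes to -7.2 kcal/mol. The blind forecast of -18.0 kcal/mol for the reaction energy in electronic energy between the separate, relaxed molecules of the two sides at ωB97M-V/def2-TZVP//B3LYP-D3(BJ)/def2-SVP in the gas phase lies 10.8 kcal/mol under the calculated value.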